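Drawn out, the step reads `CC(=O)Oc1cccc[c:6]1[O:8]/[C:9](C)=[N:7]/C>>CC(=O)Oc1cccc[c:6]1[N:7](C)[C:9](C)=[O:8]`.

What stands on the reacting atoms? C6 is a carbon of the benzene ring, and in `C/[N:7]=[C:9](\C)[O:8][c:6]1ccccc1OC(C)=O` it carries O8. O8 leads on to C9, which bears a methyl group and a double bond to N7. N7 bears a methyl group of its own. C6, O8, C9 and N7 thus form an open chain of four atoms, with the ring at one end and a methyl group at the other.

What stands next to them? The ring carbon beside C6 carries an acetate ester group through an oxygen of its own. The remaining ring positions carry hydrogen. The ester group has the same connections on both sides of the arrow, and none of its atoms bears a label.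

What has changed on the far side of the arrow? In `CC(=O)Oc1cccc[c:6]1[N:7](C)[C:9](C)=[O:8]`, C6 carries N7 in place of O8. N7 is now bound to three carbons: C6, its methyl group and C9. C9 keeps its methyl group and is bound to N7 and O8. The benzene ring has passed from oxygen to nitrogen, and the product is an amide with the ring on its nitrogen.

Which bonds does this demand? C6 and N7 share no bond in the drawn reactant, so C6-N7 forms. C6-O8 breaks, and O8 is then tied to C9 alone. O8 and N7 stay bound to C9 on both sides of the arrow, but the double bond at C9 changes partner: O8-C9 rises to a double bond, and C9-N7 drops to a single bond.

Each number in a solvent rests on single points at the gas-phase geometries, in electronic energy at B3LYP-D3(BJ)/def2-SVP, and is set against the gas phase; the barrier is counted from the minimum at the reactant end of the path; up to 0.5 kcal/mol counts as about the same.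

The calculation finds a barrier of 39.7 kcal/mol in the gas phase for the step from `C/N=C(\C)Oc1ccccc1OC(C)=O` to `CC(=O)Oc1ccccc1N(C)C(C)=O`.

For acetonitrile, the conductor-like model lowers the barrier by 1.8 kcal/mol; SMD lowers it by 2.1 kcal/mol.

For toluene, the conductor-like model lowers the barrier by 1.0 kcal/mol; SMD lowers it by 1.3 kcal/mol.

In the conductor-like model the barrier comes out 0.8 kcal/mol lower in acetonitrile than in toluene.

By charge is meant the IAO charge.

The labelled atoms are the ring carbon C6, the oxygen O8, the nitrogen N7 and the methyl-bearing carbon C9; at them C6-N7 forms, C6-O8 breaks, O8-C9 rises to a double bond and C9-N7 drops to a single bond.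

Signs aside, the labelled atoms bear about as much charge at the transition state as at the reactant end of the path.

Take 100 steps computed alike whose labelled atoms bear about as much charge, signs aside, at the transition state: acetonitrile in the conductor-like model lowers the barrier in 46 of them, leaves it about the same in 36 and raises it in 18; this step is among the 46 with the lower barrier; in SMD acetonitrile lowers this step's barrier.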